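How high is the barrier in `c1c(OC)c2c(cc1)cc(C)c([c:8]2[O-:4])-c1c(OC)cc2C[C@@H](N(C)[C@H](C)c2c1OC)C.C=C[CH2:7][Br:9]>>[O:4]([CH2:7]C=C)[c:8]1c2c(cc(C)c1-c1c(c3[C@@H](C)N(C)[C@@H](C)Cc3cc1OC)OC)cccc2OC.[Br-:9]`, and how long are O4-C7 and C7-Br9 at the saddle?

The forecaster reasoned from the structures alone that O4 would attack C7 from the back and drive out bromide. The drawing shows a halide displacement at carbon by an aryloxide. Look at the two partners as drawn. O4 carries the negative charge and is bonded to C8 of the naphthalene ring system. C7 is bonded to Br9 and to the vinyl group.

Now the rest of the forecaster's thinking, one step at a time. It reasoned that the charge on O4 would spread into the naphthalene ring. That should tame O4 as a nucleophile and raise the barrier. The forecaster judged that the twisted aryl ring and the nearby methoxy group would restrict the approach to some degree. That penalty should stay limited because C7 is a primary carbon. The vinyl group should help the transition state through overlap of its pi system with the two bonds changing at C7. Bromide should also be a good leaving group. The forecaster concluded that these effects would balance into a single figure for the barrier.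

For the lengths, the forecaster reasoned that the step would release energy since a strong carbon-oxygen bond would form and a delocalized oxide would give way to a bromide ion. It expected that C7-Br9 would be stretched at the transition state and that O4-C7 would remain well beyond its final length.

Now we can compare this with the calculation. The energies and structures were taken from OrbMol v2, a neural network potential. For the energies, numbers mean gas-phase electronic energy, measured from the two partners' complex, if nothing else is said.

The climb comes out as a 12.0 kcal/mol barrier. The blind guess of 12.0 kcal/mol for the barrier is exactly the calculated value. The barrier belongs to a single starting conformer.

Next, take the bond that forms. The product has O4-C7 of length 1.44 Å at the product end of the path, and the computed saddle point has O4-C7 of length 2.11 Å in the transition structure. The forecast of 2.05 Å for O4-C7 is 0.06 Å shorter than the calculated value.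

Bond orders (Wiberg) and charges are those of GFN2-xTB. The transition state carries a bond order of 0.25 for O4-C7 in the transition structure and a bond order of 1.35 for C8-O4. As for the two partners, the substrate has given up charge at the transition state, and the allyl bromide has taken up charge at the transition state.

Now the bond to bromine. The computed saddle point carries a bond order of 0.46 for C7-Br9 at the transition state. The allyl bromide has a C7-Br9 distance of 1.99 Å at the path's reactant end, and the saddle point has C7-Br9 of length 2.47 Å in the transition state. The forecast of 2.35 Å for C7-Br9 is 0.12 Å shorter than the calculated value. The potential aims to copy ωB97M-V/def2-TZVPD.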